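`CC[C:2]1=[C:8](C(F)(F)F)[O:6][C:3](=[O:4])[C:5]1=[O:9]>>CC[C:2]([C:8](C(F)(F)F)=[O:6])=[C:5]=[O:9].[C-:3]#[O+:4]`

`CCC(=O)[C:2]1=[C:8](C(F)(F)F)[O:6][C:3](=[O:4])[C:5]1=[O:9]>>CCC(=O)[C:2]([C:8](C(F)(F)F)=[O:6])=[C:5]=[O:9].[C-:3]#[O+:4]`

The two reactions shown share their class: either one, taken from left to right as drawn, is a loss of carbon monoxide from a furan-2,3-dione to an alpha-oxoketene.

A single group is changed: the ethyl member has an ethyl group on C2, and the propanoyl member has a propanoyl group on that same carbon, attached through its carbonyl carbon. The left-hand side of each reaction is one molecule, a five-membered ring of C2, C8, O6, C3 and C5, with a double bond between C2 and C8, carbonyl groups at C3 and C5, and a trifluoromethyl group on C8. The right-hand side is two molecules: an open-chain alpha-oxoketene and carbon monoxide, which consists of C3 and O4.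

The bond changes are the same for both members. Two bonds break, O6-C3 and C3-C5, and the ring is gone. C3-O4 is a triple bond on the right-hand side. O6-C8 rises to a double bond, which makes C8 a ketone carbon bearing the trifluoromethyl group. C5-C2 rises to a double bond, which gives the ketene unit of C2, C5 and O9. C2-C8 drops to a single bond.

On both sides the changed group stands on C2. That carbon is itself an atom whose bonds change, through C2-C8 and C5-C2, and it is next to C5, one end of the broken C3-C5. C3, the atom shared by both broken bonds, is two bonds from C2 by way of C5 on the left-hand side.

Gas phase and electronic energy are common to the four reaction energies; at neither level is a structure relaxed again: reactants and products stand as optimised at B3LYP-D3(BJ)/def2-SVP; for both members the reaction energy is taken between the separate, relaxed molecules of the two sides, right-hand side less left-hand side; two reaction energies within 1.0 kcal/mol of each other are too close to call; otherwise the more negative one is named as the lower.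

The ethyl member has a reaction energy of 18.4 kcal/mol at B3LYP-D3(BJ)/def2-SVP, the propanoyl member one of 12.6 kcal/mol: the propanoyl member is lower in reaction energy by 5.8 kcal/mol.

At B3LYP-D3(BJ)/def2-TZVP the reaction energy of the ethyl member is 10.8 kcal/mol and that of the propanoyl member 4.8 kcal/mol; the difference comes to 6.0 kcal/mol, and the lower value belongs to the propanoyl member.

The difference, the propanoyl member's reaction energy less the ethyl member's, is itself a reaction energy: that of a formal exchange, the propanoyl member's reaction run forwards and the ethyl member's run backwards.

The ethyl member's reaction energy shifts by -7.6 kcal/mol between B3LYP-D3(BJ)/def2-SVP and B3LYP-D3(BJ)/def2-TZVP; the propanoyl member's shifts by -7.8 kcal/mol: the difference goes from -5.8 kcal/mol to -6.0 kcal/mol, a change of 0.2 kcal/mol.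

For this class the count runs over 345 pairs, which draw on 238 reactions: the median shift of a reaction energy is 6.5 kcal/mol in size, the median change of a difference 0.3 kcal/mol; eight in ten differences change by 0.7 kcal/mol or less; for the 200 pairs that can be ranked at B3LYP-D3(BJ)/def2-SVP, the ranking at B3LYP-D3(BJ)/def2-TZVP is the same in 190, reversed in none and too close to call in 10; this pair is part of that count.

If the pair is a new one of this class, the difference at B3LYP-D3(BJ)/def2-SVP is kept as the estimate at B3LYP-D3(BJ)/def2-TZVP, with 0.7 kcal/mol either way covering eight cases out of ten; the lower member stays the lower in 190 of 200 pairs that can be ranked; one reaction energy alone shifts by 6.5 kcal/mol in the median, at least double the 0.3 kcal/mol of a difference; the 0.7 kcal/mol reflects how the differences scatter, not how accurate either level is.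

This pair's own difference changes by 0.2 kcal/mol between the two settings, within the rule's 0.7 kcal/mol; and the propanoyl member keeps the lower reaction energy from B3LYP-D3(BJ)/def2-SVP to B3LYP-D3(BJ)/def2-TZVP.

How often such an estimate holds was counted on some computed cases of the class; for further cases it may hold less often.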